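How do I think through this step from the drawing alone: `CCC/[CH:5]=[CH:4]/[CH2:7][SiH2:1]C>>CCC[C@@H:5]([CH:4]=[CH2:7])[SiH2:1]C`?

Start with what sits on the reacting atoms. Si1 carries a methyl group and two hydrogens, and it is bonded to C7, a methylene carbon. C7 is joined to C4, and C4 is double-bonded to C5, which bears the propyl group and one hydrogen. As drawn, from left to right, this step is a 1,3-silyl shift of an allylsilane.

Now compare the two sides of the drawing. Si1-C5 forms and Si1-C7 breaks. C7-C4 rises to a double bond, and C4-C5 drops to a single bond. Silicon has to travel from one end of the three-carbon unit to the other. The two ends differ, with the propyl group on C5 and only hydrogens on C7. Does Si1 stand equally far from both ends at the transition state? And how high is the climb?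

Take the distances first. Silicon starts out with an Si1-C7 distance of 1.90 Å at the reactant end of the path and ends with an Si1-C5 distance of 1.92 Å at the product end of the path. Between those two structures, the optimised saddle point has lengths of 2.32 Å for Si1-C5 and 2.36 Å for Si1-C7 at the transition state.

To follow the bonds themselves, note that the charges are IAO charges and the bond orders are of Wiberg's kind, in the IAO basis, at B3LYP-D3(BJ)/def2-SVP. How far has each bond to silicon come? Si1-C5 stands at 27% of its change in bond order at the transition state, and Si1-C7 stands at 74% of its change in bond order. Si1-C7 is further along than Si1-C5 at the transition state. What about the carbon chain between them? There the saddle point has C7-C4 with a bond order of 1.29 at the transition state and C4-C5 with a bond order of 1.28.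

Where does this structure lie between reactant and product? The two forming and breaking bonds have made 50% of their change in bond order on average, and the transition state is central. The path has a single stage.

Now for the climb itself: what follows is electronic energy at PBE0-D3(BJ)/def2-TZVP on geometries from B3LYP-D3(BJ)/def2-SVP in the gas phase wherever nothing else is named, with each barrier counted from the minimum at the reactant end of the path. The step costs a 47.9 kcal/mol barrier in electronic energy above the minimum at the reactant end of the path at PBE0-D3(BJ)/def2-TZVP//B3LYP-D3(BJ)/def2-SVP in the gas phase. Where does it end? The calculation places the product at a 4.4 kcal/mol reaction energy in electronic energy between the minima at the two ends of the path at PBE0-D3(BJ)/def2-TZVP//B3LYP-D3(BJ)/def2-SVP in the gas phase.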